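On seeing `OC1C[O:5][CH2:8]1`, the forecaster thought of a loss of dihydrogen from a single carbon. The drawn structures show this much. C8 is a ring methylene bonded to the ether oxygen O5, and it carries both H8a and H8b. In the step `OC1C[O:5][CH2:8]1>>[H][H].O[C@H]1C[O+:5]=[C-:8]1` the bond C8-H8a breaks, the bond C8-H8b breaks, and the bond H8a-H8b forms. The four-membered ring keeps its connectivity and the hydroxyl group sits on another ring carbon. In the product `O[C@@H]1[C-:8]=[O+:5]C1` the carbon C8 bears a formal negative charge and O5 a formal positive charge.

The forecaster reasoned that two strong bonds from carbon to hydrogen would have to be given up for only one new bond between the hydrogens. It reasoned that donation from the lone pair on the neighbouring oxygen would compensate weakly, and that the small ring should resist the double-bond character at the carbon-oxygen bond. The forecaster expected a very high barrier with no catalyst or partner at hand, and it expected that barrier to lie close to the cost of making the products. The forecaster concluded that the transition state should therefore be late. On geometry, the forecaster pictured an unsymmetrical arrangement in which one hydrogen would have largely left carbon and would be almost bound to the other. It expected the distance between the two hydrogens to be only slightly stretched beyond that of free dihydrogen. The forecaster expected the bond from carbon to H8a to be substantially stretched yet still partly intact.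

The calculation can now be set beside this reasoning, beginning with geometry. The reacting atoms C8, H8a and H8b form a ring of three atoms at the saddle point, and the path has a single stage. The starting geometry has C8-H8a at 1.10 Å at the reactant end of the path and C8-H8b at 1.11 Å. The calculation then gives 0.97 Å for H8a-H8b and 1.28 Å for C8-H8a and 1.92 Å for C8-H8b at the transition state. For reference, free dihydrogen appears with H8a-H8b at 0.76 Å at the product end of the path.

How far each bond has changed needs a convention: bond orders are Wiberg bond orders in the IAO basis and charges are IAO charges, at B3LYP-D3(BJ)/def2-SVP. On that footing the calculation gives an H8a-H8b bond order of 0.40 at the transition state and an O5-C8 bond order of 1.26. For the two bonds from carbon to hydrogen, the bond order of C8-H8b at the transition state, 0.44, is smaller than that of C8-H8a, 0.55. The calculation finds that the three forming and breaking bonds have made 46% of their change in bond order on average at the transition state. The charges add one detail about the departing hydrogen, which carries 0.11 e on H8b at the reactant end of the path and -0.12 e on H8b at the transition state.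

The energies need their convention as well: what follows is electronic energy at ωB97M-V/def2-TZVP on geometries from B3LYP-D3(BJ)/def2-SVP in the gas phase wherever nothing else is named, with each barrier counted from the minimum at the reactant end of the path. The calculation yields a 90.8 kcal/mol barrier in electronic energy above the minimum at the reactant end of the path at ωB97M-V/def2-TZVP//B3LYP-D3(BJ)/def2-SVP in the gas phase. The step as a whole comes with a reaction energy of 74.9 kcal/mol in electronic energy between the minima at the two ends of the path at ωB97M-V/def2-TZVP//B3LYP-D3(BJ)/def2-SVP in the gas phase. At this level the barrier lies further above the cost of making the products than the forecaster expected.

The guesses can then be taken one at a time. On the height of the saddle point, the blind forecast of 90.0 kcal/mol for the barrier in electronic energy above the minimum at the reactant end of the path at ωB97M-V/def2-TZVP//B3LYP-D3(BJ)/def2-SVP in the gas phase came out 0.8 kcal/mol too low, which counts as a hit. On the separation of the two hydrogens, the blind forecast of 1.00 Å for H8a-H8b at the transition state came out 0.03 Å too long, which counts as a hit. On the remaining bond to carbon, the forecast of 1.50 Å for C8-H8a came out 0.22 Å too long. On the place of the saddle point along the path, the blind forecast that the transition state would be late does not hold: the transition state is central.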